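The reactant, `C[SiH:6](C)[CH2:5][C:8](c1ccc(OC(F)(F)F)cc1)=[O:9]`, is a ketone whose carbonyl carbon C8 bears an aryl ring on one side and the methylene carbon C5 on the other, and C5 in turn bears a dimethylsilyl group through Si6. The product, `C[SiH:6](C)[O:9][C:8](c1ccc(OC(F)(F)F)cc1)=[CH2:5]`, is a silyl enol ether. As drawn, from left to right, this step is a 1,3-shift of a silyl group from carbon to oxygen.

In the reactant, Si6 carries two methyl groups and one hydrogen, and its fourth bond runs to C5, which also carries two hydrogens. O9 is the carbonyl oxygen there, bonded to C8 alone. The aryl ring on C8 is a phenyl ring with a trifluoromethoxy group para to C8. Read along the reactant, the reacting atoms form the chain Si6, C5, C8, O9, with C5 and O9 both bonded to C8.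

On the product side, Si6-O9 is a new bond and Si6-C5 is gone. The drawing also shows C8-O9 dropping to a single bond and C5-C8 rising to a double bond. In the product, C5 is a terminal methylene group, bonded to its two hydrogens and to C8. O9 is an ether oxygen between C8 and Si6. C8 is an alkene carbon that bears both O9 and the aryl ring.

The geometries come from B3LYP-D3(BJ)/def2-SVP and stay the same at both levels; reaction energies are differences between the reactant and the product, each at its lowest located minimum; the comparison is of electronic energies in the gas phase. At B3LYP-D3(BJ)/def2-SVP this step's reaction energy is -6.4 kcal/mol; at ωB97M-V/def2-TZVP it is -8.0 kcal/mol: a shift of -1.6 kcal/mol. Over 203 counted steps of this class, the same change of level shifts the reaction energy by -1.8 kcal/mol in the median, by -2.6 kcal/mol to -0.4 kcal/mol in eight of ten; among those counted, this step lies inside that span. On a further step of the class, take 1.8 kcal/mol off its reaction energy at B3LYP-D3(BJ)/def2-SVP to estimate the one at ωB97M-V/def2-TZVP; 1.4 kcal/mol is the margin (how far that span reaches from its median); the margin tells how well the one level can stand in for the other in this class, not how accurate either is. This step by the rule: -6.4 kcal/mol less 1.8 kcal/mol comes to -8.2 kcal/mol, against -8.0 kcal/mol at ωB97M-V/def2-TZVP; the two values lie 0.2 kcal/mol apart, inside the margin.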